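In the azimine `CC[N-:2]/[N+:8](C)=[N:6]/C`, three nitrogen atoms stand in a chain that runs N2, N8, N6, and each bears one carbon group: an ethyl group on N2, a methyl group on N8 and a methyl group on N6. N2 carries the formal negative charge and N8 the formal positive charge. N8 is joined to N2 by a single bond and to N6 by a double bond. The alkyne `C[C:7]#[CH:9]` has its triple bond between C7 and C9; C7 bears a methyl group and C9 a hydrogen atom. The step as drawn is `CC[N-:2]/[N+:8](C)=[N:6]/C.C[C:7]#[CH:9]>>CC[N:2]1[N:8](C)[N:6](C)[C:7](C)=[CH:9]1`. As drawn, from left to right, this step is a 1,3-dipolar cycloaddition of an azimine to an alkyne.

The reacting ends of the nitrogen chain are N2 and N6, and the reacting ends of the alkyne are C7 and C9. Two bonds form, each between a nitrogen end and an alkyne carbon. N6-C7 forms between the nitrogen that bears a methyl group and the carbon that bears a methyl group. N2-C9 forms between the nitrogen that bears the ethyl group and the carbon that bears the hydrogen atom. N6-N8 drops to a single bond. C7-C9, a triple bond in the alkyne, is a double bond in the product. N2-N8 is drawn as a single bond on both sides of the arrow. N8 gains no new partner and keeps its methyl group. At the saddle point the reacting atoms N2, N8, N6, C7 and C9 form a ring of five atoms.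

The product `CCN1C=C(C)N(C)N1C` is new in its five-membered ring of three nitrogen atoms and two carbon atoms. It carries no formal charge, each nitrogen now has three single bonds, and the double bond lies between the two ring carbons.

Counted from the separated molecules; in this class two molecules meet at the saddle point; all at B3LYP-D3(BJ)/def2-SVP, geometries and harmonic frequencies too, as ideal gases at 298.15 K and 1 atm each. A Gibbs free energy of activation adds to the electronic barrier the changes in zero-point energy, thermal enthalpy and, times minus the temperature, entropy. 23.5 kcal/mol in electronic energy, 36.4 kcal/mol in free energy: a correction of +12.9 kcal/mol. Two molecules become one unit at the saddle point, so free motion turns into vibration: the entropy term alone comes to +12.4 kcal/mol. Over 338 counted reactions of the class: a median of +13.7 kcal/mol, +12.1 kcal/mol to +14.7 kcal/mol for four in five; here it lies inside that range. For a further reaction of the class: its electronic barrier plus 13.7 kcal/mol, margin 1.6 kcal/mol: enough in at least four of five counted reactions. Here: 23.5 kcal/mol plus 13.7 kcal/mol makes 37.2 kcal/mol, against 36.4 kcal/mol computed: 0.8 kcal/mol apart, inside the margin.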